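In `FC(F)(F)[C:3]1=[C:1](c2ccccc2)[CH2:4][N:2]=[N:9][CH2:7]1>>FC(F)(F)[C:3]([C:1](c1ccccc1)=[CH2:4])=[CH2:7].[N:2]#[N:9]`, the bonds that have to be broken outright are C4-N2 and C7-N9, and no pair of atoms becomes bonded that was unbonded in the reactant. What is made is multiple bonding: C4-C1 and C3-C7 rise to double bonds, and N9-N2, a double bond as drawn, becomes the triple bond of the departing nitrogen molecule. C1-C3, the one carbon-carbon double bond of the reactant ring, drops to a single bond. The reactant `FC(F)(F)[C:3]1=[C:1](c2ccccc2)[CH2:4][N:2]=[N:9][CH2:7]1` is a six-membered ring. Going round it from C3, the atoms are C1, C4, N2, N9 and C7, and C7 is bonded back to C3. C3 carries the trifluoromethyl group and C1 the phenyl group; C4 and C7 are the methylene carbons, each bonded to one ring nitrogen. Cutting C4-N2 and C7-N9 takes N2 and N9 out of the ring as one unit, and what remains is an open chain of four carbons, C4, C1, C3 and C7. The end carbons of that chain, C4 and C7, are the former methylene carbons, now doubly bonded to C1 and C3. The phenyl group stays on C1 and the trifluoromethyl group stays on C3. One molecule thus gives two: the diene `[CH2:4]=[C:1]([C:3](=[CH2:7])C(F)(F)F)c1ccccc1` and the nitrogen molecule `[N:2]#[N:9]`. The drawn structures give the bonds that change across the step. The height of its barrier is the open question. Energies are electronic, at B3LYP-D3(BJ)/def2-SVP; the barrier is counted from the minimum at the reactant end of the path; each number in a solvent rests on single points at the gas-phase geometries and is set against the gas phase; 0.5 kcal/mol or less counts as about the same. For this loss of nitrogen from the ring, the calculation finds a barrier of 10.9 kcal/mol in the gas phase. Acetonitrile raises the barrier by 1.8 kcal/mol in the conductor-like model and raises it by 2.7 kcal/mol in SMD. Toluene raises the barrier by 1.0 kcal/mol in the conductor-like model and raises it by 1.6 kcal/mol in SMD. Of the two solvents in the conductor-like model, acetonitrile gives the higher barrier, by 0.8 kcal/mol. The charges are IAO charges. The labelled atoms are the methylene carbons C4 and C7, the ring carbons C1 and C3, which bear the phenyl and trifluoromethyl groups, and the nitrogens N2 and N9; at them C4-N2 and C7-N9 break, C4-C1 and C3-C7 rise to double bonds, N9-N2 becomes a triple bond, and C1-C3 drops to a single bond. Signs aside, the labelled atoms bear about as much charge at the transition state as at the reactant end of the path. Of every 100 steps computed alike whose labelled atoms bear about as much charge, signs aside, at the transition state, acetonitrile in the conductor-like model lowers the barrier in 46, leaves it about the same in 36 and raises it in 18: this step is one of the 18 with the higher barrier; in SMD acetonitrile raises this step's barrier.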